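`Br[C:1]#[N+:4][O-:2].C/[CH:5]=[CH:8]\c1ccc(C(F)(F)F)cc1`

What has to be known at the start is what sits on the reacting atoms. C1 carries bromine and is joined to N4, which carries O2. C5 carries a methyl group, and C8 carries a phenyl ring with the trifluoromethyl group in the para position. As drawn, the step is `Br[C:1]#[N+:4][O-:2].C/[CH:5]=[CH:8]\c1ccc(C(F)(F)F)cc1>>C[C@@H:5]1[O:2][N:4]=[C:1](Br)[C@@H:8]1c1ccc(C(F)(F)F)cc1`. Which bonds have to change? Two bonds form, C1-C8 and O2-C5, while C1-N4 drops from a triple to a double bond and C8-C5 drops to a single bond. The drawn product holds a ring of five atoms: C1, N4, O2, C5 and C8. As drawn, from left to right, this step is a 1,3-dipolar cycloaddition of a nitrile oxide to an alkene.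

What can be said of the energy before any calculation? The forecaster reasoned that the bromine on C1 would do little to the barrier. The trifluoromethyl group should make the alkene a poorer donor, and that should raise the barrier somewhat. The cis placing of the methyl group and the ring should add a little more. Two pi bonds would be traded for two sigma bonds, so the forecaster expected a strongly exothermic step. The forecaster concluded that bare electronic energy would exaggerate that balance.

A number needs a convention before it means anything: the level is ωB97M-V/def2-TZVP//B3LYP-D3(BJ)/def2-SVP in the gas phase, the energies are given in electronic energy and a barrier is counted from the separated molecules, unless something else is named. On that footing, the calculation finds a 9.8 kcal/mol barrier in electronic energy above the separated molecules at ωB97M-V/def2-TZVP//B3LYP-D3(BJ)/def2-SVP in the gas phase. On the height of this climb, the blind forecast of 15.0 kcal/mol for the barrier in electronic energy above the separated molecules at ωB97M-V/def2-TZVP//B3LYP-D3(BJ)/def2-SVP in the gas phase came out 5.2 kcal/mol too high.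

But is that the barrier a sceptic should quote? Zero-point energy brings a 10.2 kcal/mol barrier in electronic energy with zero-point energy above the separated molecules at ωB97M-V/def2-TZVP//B3LYP-D3(BJ)/def2-SVP in the gas phase. Enthalpy brings a 9.7 kcal/mol barrier in enthalpy above the separated molecules at ωB97M-V/def2-TZVP//B3LYP-D3(BJ)/def2-SVP in the gas phase. The free energy stands at a 22.1 kcal/mol barrier in free energy (harmonic, 1 atm) above the separated molecules at ωB97M-V/def2-TZVP//B3LYP-D3(BJ)/def2-SVP in the gas phase. A separate treatment of the low modes gives a 22.7 kcal/mol barrier in free energy (low modes after Grimme, 1 atm) above the separated molecules at ωB97M-V/def2-TZVP//B3LYP-D3(BJ)/def2-SVP in the gas phase. One more choice remains open. A standard state is the reference concentration to which a free energy is tied, and for dissolved molecules that reference is a fixed molarity rather than a fixed gas pressure. With that reference, the harmonic treatment gives a 20.2 kcal/mol barrier in free energy (harmonic, 1 M) above the separated molecules at ωB97M-V/def2-TZVP//B3LYP-D3(BJ)/def2-SVP in the gas phase. The low-mode treatment gives a 20.9 kcal/mol barrier in free energy (low modes after Grimme, 1 M) above the separated molecules at ωB97M-V/def2-TZVP//B3LYP-D3(BJ)/def2-SVP in the gas phase.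

What happens when the structures stay and the method changes? Here, one set of structures, the saddle point and the minima on both sides as optimised at B3LYP-D3(BJ)/def2-SVP, gives a barrier in electronic energy above the separated molecules in the gas phase of 5.1 kcal/mol at B3LYP-D3(BJ)/def2-SVP, 9.3 kcal/mol at M06-2X/6-31G(d), 9.8 kcal/mol at ωB97X-D/def2-SVP and 9.8 kcal/mol at ωB97M-V/def2-TZVP. How far do the others sit from the level that made the geometries? With B3LYP-D3(BJ)/def2-SVP as the reference, M06-2X/6-31G(d)//B3LYP-D3(BJ)/def2-SVP gives a barrier, counted from the separated molecules, that is 4.2 kcal/mol higher, in electronic energy in the gas phase. With B3LYP-D3(BJ)/def2-SVP as the reference, ωB97X-D/def2-SVP//B3LYP-D3(BJ)/def2-SVP gives a barrier, counted from the separated molecules, that is 4.7 kcal/mol higher, in electronic energy in the gas phase.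

What does a surrounding medium do to the barrier? The barrier, counted from the separated molecules, rises by 1.8 kcal/mol on the way from the gas phase into a conductor-like polarizable continuum model of acetonitrile, at B3LYP-D3(BJ)/def2-SVP, in electronic energy. The barrier, counted from the separated molecules, rises by 1.2 kcal/mol on the way from the gas phase into the SMD (solvation model based on density) continuum model of acetonitrile, at B3LYP-D3(BJ)/def2-SVP, in electronic energy. The same question goes to a second medium. The barrier, counted from the separated molecules, moves by 0.9 kcal/mol on the way from the gas phase into a conductor-like polarizable continuum model of toluene, at B3LYP-D3(BJ)/def2-SVP, in electronic energy: the two values count as about the same. The barrier, counted from the separated molecules, rises by 1.3 kcal/mol on the way from the gas phase into the SMD (solvation model based on density) continuum model of toluene, at B3LYP-D3(BJ)/def2-SVP, in electronic energy.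

Where does the step lead? The path delivers a reaction energy that comes to -53.0 kcal/mol in electronic energy between the minima at the two ends of the path at ωB97M-V/def2-TZVP//B3LYP-D3(BJ)/def2-SVP in the gas phase. Its geometry level gives a reaction energy that comes to -42.7 kcal/mol in electronic energy between the minima at the two ends of the path at B3LYP-D3(BJ)/def2-SVP in the gas phase. The separated molecules give a reaction energy that comes to -58.8 kcal/mol in electronic energy between the separate, relaxed molecules of the two sides at ωB97M-V/def2-TZVP//B3LYP-D3(BJ)/def2-SVP in the gas phase. The blind forecast of -41.0 kcal/mol for the reaction energy in electronic energy between the separate, relaxed molecules of the two sides at ωB97M-V/def2-TZVP//B3LYP-D3(BJ)/def2-SVP in the gas phase came out 17.8 kcal/mol too high.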